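In `CO[C:5]1=[CH:4][C@H:8](OC(C)=O)[C:3]1=O>>CO[C:5](/[CH:4]=[CH:8]/OC(C)=O)=[C:3]=O`, C3-C8 is the one bond that has to be broken, and the other changes lie among bonds that already exist. The step drawn here, read from left to right, is an electrocyclic ring opening of a cyclobutenone to a vinylketene. The molecule on the left is a four-membered carbon ring carrying a ketone, with one double bond inside the ring. The molecule on the right is an open chain of the same atoms, with a ketene at one end and an acetoxy group at the other. C3-C8 is lost, and this parts the ketone carbon C3 from C8. C3-C5 rises to a double bond, and C3 becomes the central carbon of the ketene. C5-C4 drops to a single bond, and C4-C8 rises to a double bond, drawn with E geometry. A methoxy group sits on C5, the terminal carbon of the ketene. The acetoxy group and a hydrogen sit on C8, and a hydrogen sits on C4. C8 is a stereocentre on the left, drawn with one configuration; on the right it is an alkene carbon, and that stereocentre is gone. The level is B3LYP-D3(BJ)/def2-SVP in the gas phase, for geometries and harmonic frequencies too; each reaction energy is the difference between the reactant and the product, each at its lowest located minimum: what the product side has, less what the reactant side has; the class is one in which one molecule becomes another. In electronic energy the reaction energy is 9.5 kcal/mol, with zero-point energy 8.2 kcal/mol: this step's correction comes to -1.3 kcal/mol. Every vibration keeps some energy even at absolute zero, its zero-point energy; the number of molecules stays the same, so no free motion is traded for vibration: the correction comes from vibrations that have grown stiffer or softer. Whatever the class, over 14,077 computed steps in which one molecule becomes another, the largest with 26 non-hydrogen atoms, the median correction is 0.0 kcal/mol, four in five from -0.9 kcal/mol to +1.8 kcal/mol; for a step whose class is not counted, that gives: the electronic reaction energy as it stands, margin 1.8 kcal/mol. Within the class, over 919 counted steps, the correction has its median at -1.0 kcal/mol; -1.3 kcal/mol to -0.6 kcal/mol holds four of five; this step lies at the lower end of that range. Knowing the class sharpens the estimate: take 1.0 kcal/mol off the electronic reaction energy of a further step to reach the one with zero-point energy, margin 0.4 kcal/mol, that range's farthest reach from its median; such a margin covers the correction alone and says nothing of how accurate either reaction energy is. This step by the coarser rule: 9.5 kcal/mol unchanged, against 8.2 kcal/mol from the calculation, a gap of 1.3 kcal/mol, inside that rule's margin of 1.8 kcal/mol. With the class known, 9.5 kcal/mol less 1.0 kcal/mol comes to 8.5 kcal/mol, which leaves 0.3 kcal/mol to the computed 8.2 kcal/mol, inside the class's margin of 0.4 kcal/mol; here the class's rule comes nearer.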